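In `C[C:9]([CH:6]=[CH2:1])=[CH2:3].O=C1C[C:5](=[CH2:7])C(=O)O1>>C[C:9]1=[CH:6][CH2:1][CH2:7][C@@:5]2(CC(=O)OC2=O)[CH2:3]1`, the diene carries a methyl group on its inner carbon C9, while its other inner carbon, C6, bears a single hydrogen; its ends, C1 and C3, are unsubstituted methylene carbons. The second molecule is itaconic anhydride, a ring of five atoms in which two carbonyl groups are joined through a ring oxygen. Its alkene carbon C5 is a ring member, bonded directly to one carbonyl carbon and to a ring methylene group that separates it from the other carbonyl carbon. The alkene end C7 stands outside the ring as an unsubstituted methylene carbon. The new bond C1-C7 forms between a diene end and this methylene carbon, and the new bond C3-C5 forms between the other diene end and the ring carbon. C7-C5, C1-C6 and C9-C3 each drop to a single bond, and C6-C9 rises to a double bond. The transition state is exo, and its reacting atoms form a ring of six. The product holds a new ring of six atoms, in which C5 is a quaternary carbon shared with the anhydride ring and C9 keeps its methyl group on the new alkene.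

The numbers of 50 reactions of our own computing, each, as drawn, a Diels-Alder reaction, stand together on a card (a summary in numbers, counted over reactions of one class) of this reaction's class; these reactions all pair itaconic anhydride or a monosubstituted alkene with a 1-substituted or 2-substituted open-chain diene, or a 1,1-disubstituted alkene with a 2-substituted one; where a reaction has more than one path, the card counts the one that puts the dienophile's carbonyl group on its double bond exo (away from the diene's inner carbons) and places the carbon that bears it 1,3 to the diene's substituted carbon on the new ring. At ωB97M-V/def2-TZVP//B3LYP-D3(BJ)/def2-SVP in the gas phase, all energies are electronic; a barrier counts from the separated molecules. 16.7 kcal/mol is the card's median barrier, and 15.3 kcal/mol to 22.0 kcal/mol holds eight of ten of its barriers. As an estimate for a member left out, the median of the others has a mean absolute error of 2.0 kcal/mol; for 72% of the members it lies within two kcal/mol. The estimate for this reaction is 16.7 kcal/mol: the median of the members beside it. This reaction's calculated barrier is 16.8 kcal/mol. This reaction's barrier falls inside the span of eight of ten of the card's barriers. At 0.1 kcal/mol too low, the estimate's miss is smaller than the card's mean error of 2.0 kcal/mol. The card tells the two forming bonds by their length: in each of its reactions the shorter one and the longer one; at the saddle point, for the shorter forming bond (C1-C7 here) the card's middle eight tenths run from 2.05 Å to 2.13 Å, the card's estimate is 2.10 Å, the calculated length 2.08 Å; for the longer forming bond (C3-C5 here) the card's middle eight tenths run from 2.39 Å to 2.50 Å, the card's estimate is 2.45 Å, the calculated length 2.49 Å.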